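`CO[CH:4]=[C:7]=O.CC[C:1](C)=[C:9]=O`

Which bonds have to be made, C4-C9 and C7-C1, and what becomes of the double bonds C4-C7 and C1-C9 in `CO[CH:4]=[C:7]=O.CC[C:1](C)=[C:9]=O>>CC[C@:1]1(C)[C:7](=O)[C@H:4](OC)[C:9]1=O`? The step drawn here, read from left to right, is a [2+2] cycloaddition of two ketenes to a cyclobutane-1,3-dione. Start with the left side, where you have two separate molecules. One is methoxyketene, `CO[CH:4]=[C:7]=O`. Its C7 is the ketene carbon, double-bonded to its oxygen and to C4, and C4 carries one hydrogen and a methoxy group. The other is ethyl(methyl)ketene, `CC[C:1](C)=[C:9]=O`. Here C9 is the ketene carbon, double-bonded to its oxygen and to C1, and C1 carries an ethyl group and a methyl group. What do you find on the right? You find one molecule, `CC[C@:1]1(C)[C:7](=O)[C@H:4](OC)[C:9]1=O`, in which C1, C7, C4 and C9 make up a four-membered ring of carbon atoms. And the two double bonds you were asked about? C4-C7 drops to a single bond, C1-C9 drops to a single bond, and no bond breaks outright. What does each reacting atom carry now? C1 has the ethyl group, the methyl group and two ring neighbours, C7 and C9. C4 has the hydrogen, the methoxy group and the same two ring neighbours. C7 and C9 are each a ketone carbon with C1 and C4 beside it in the ring. By reaction energy is meant the difference between the separate, relaxed molecules of the two sides; all energies are electronic energies in the gas phase; only the level of the energy changes: the geometries are those of B3LYP-D3(BJ)/def2-SVP. For this step the calculation gives a reaction energy of -29.2 kcal/mol at B3LYP/def2-SVP and of -36.4 kcal/mol at B3LYP-D3(BJ)/def2-SVP; that is a shift of -7.2 kcal/mol. Over 52 counted steps of this class, the median shift is -7.3 kcal/mol and eight of ten fall between -7.9 kcal/mol and -5.2 kcal/mol; among those counted, this step lies inside that span. On a further step of the class, the estimate of the reaction energy at B3LYP-D3(BJ)/def2-SVP is the value at B3LYP/def2-SVP less 7.3 kcal/mol, with a margin of 2.1 kcal/mol, as far as that span reaches from the median; it is the shift's spread that the margin measures: how near either level comes to the true value is another matter. Worked on this step, -29.2 kcal/mol less 7.3 kcal/mol makes -36.5 kcal/mol, where B3LYP-D3(BJ)/def2-SVP gives -36.4 kcal/mol, a gap of 0.1 kcal/mol, inside the margin.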